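How does this step run from its two partners to its products, bond by bond, and how high does the energy stand on the way?

The step as drawn is `[CH3:7][OH:8].C[C:4](CCC#N)=[O:6]>>[CH2:7]=[O:8].C[C@H:4](CCC#N)[OH:6]`. In `[CH3:7][OH:8]`, C7 carries O8, H7 and two further hydrogens, and O8 carries H8. In `C[C:4](=[O:6])CCC#N`, C4 carries a methyl group, a chain of two methylene groups ending in the cyano group, and O6 through a double bond. The step drawn here, read from left to right, is an uncatalysed transfer of two hydrogens from an alcohol to a carbonyl group. From the drawing, H7-C4 and H8-O6 form, and H7-C7 and O8-H8 break. C7-O8 rises to a double bond and C4-O6 drops to a single bond.

The forecaster thought that no metal, base or acid would be there to help, and it reasoned that H7 would have to move between two carbons with little charge preorganization. The forecaster expected that to show in the barrier. The forecaster reasoned that the step would be uphill, since the new carbon-oxygen double bond should be weaker than the one traded away; that should push the transition state toward the middle of the path. The forecaster expected H7-C4 to change before O8-H8, since negative charge would have to build on O6 for H8 to leave O8. The forecaster concluded that the path should run in a single stage through one transition state, with no intermediate.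

In the calculation, energies are given in electronic energy at B3LYP-D3(BJ)/def2-SVP in the gas phase, unless something else is named, and a barrier is counted from the complex of the two partners. The bond orders are of Wiberg's kind, in the IAO basis.

The atoms to watch along the path are H7 and H8. 2% into the stretch of the path in which the bonds change, the electronic energy at B3LYP-D3(BJ)/def2-SVP in the gas phase stands at 14.6 kcal/mol above the complex of the two partners; H7-C4 is 1.92 Å long (bond order 0.05), H8-O6 is 1.61 Å long (0.11), H7-C7 is 1.11 Å long (0.90), O8-H8 is 0.98 Å long (0.76).

Where does the transition state lie? The transition state comes at 46% of the stretch of the path in which the bonds change. On the position of the transition state, the blind forecast that the transition state would be central holds: the four forming and breaking bonds have made 51% of their change in bond order at the transition state, on average: by that measure (under 40% early, over 60% late) it is central; where it lies on the way, in per cent of the stretch, is another measure.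

How high does it stand? One computed answer is a barrier in electronic energy above the complex of the two partners at ωB97M-V/def2-TZVP//B3LYP-D3(BJ)/def2-SVP in the gas phase that comes to 39.8 kcal/mol. The other is a barrier in electronic energy above the complex of the two partners at B3LYP-D3(BJ)/def2-SVP in the gas phase that comes to 35.3 kcal/mol. The blind forecast of 50.0 kcal/mol for the barrier in electronic energy above the complex of the two partners at B3LYP-D3(BJ)/def2-SVP in the gas phase came out 14.7 kcal/mol too high.

Do the four bonds change together or one after the other? The blind forecast that H7-C4 would change before O8-H8 along the path stays open: the calculation does not settle it. At the transition state, H7-C4, H8-O6, H7-C7 and O8-H8 are about equally far along. H7-C4 is half changed at 46% of the stretch of the path in which the bonds change, and O8-H8 is half changed at 45% of that stretch. The blind forecast that the path would run in one stage holds: the path has a single stage.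

The bonds to read next are H7-C7 and O8-H8. 97% into the stretch of the path in which the bonds change, the electronic energy at B3LYP-D3(BJ)/def2-SVP in the gas phase stands at 18.9 kcal/mol above the complex of the two partners; H7-C4 is 1.11 Å long (bond order 0.86), H8-O6 is 0.98 Å long (0.77), H7-C7 is 1.82 Å long (0.07), O8-H8 is 1.69 Å long (0.10). The point at 97% of that stretch is not the path's end: its energy stands 10.5 kcal/mol above the minimum at the product end of the path. The calculation gives an 8.4 kcal/mol reaction energy in electronic energy between the minima at the two ends of the path at B3LYP-D3(BJ)/def2-SVP in the gas phase.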